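Which bonds have to be made and broken in `C[CH:6]=[O:8].[H]/N=[C:1](/C)[O:9]C>>[H]/N=[C:1](/C)[O:8][CH:6](C)[O:9]C`, and what does the barrier of this step come to in two kinds of calculation? The steps of one class all share one pattern of changing bonds between the same elements; in this step two carbon-oxygen bonds form, a carbon-oxygen bond breaks and a carbon-oxygen double bond becomes a single bond; the members are steps that start from two molecules, taken from a public data set and computed anew. In the steps of one class the same bonds change and the same ones share an atom; the members have at most 10 non-hydrogen atoms.

The bonds to make are O9-C6 and C1-O8, the bond to break is C1-O9, and C6-O8 drops to a single bond. One molecule, `C[CH:6]=[O:8]`, is acetaldehyde: C6 carries a methyl group and a hydrogen and is double-bonded to O8. The other, `[H]/N=[C:1](/C)[O:9]C`, is methyl acetimidate: C1 carries a methyl group, is double-bonded to a nitrogen that bears one hydrogen, and is single-bonded to O9, which carries the second methyl group of this molecule. Two atoms of each molecule take part, C6 and O8 of the acetaldehyde, C1 and O9 of the imidate, and at the saddle point these reacting atoms form a ring of four atoms. In the product, `[H]/N=[C:1](/C)[O:8][CH:6](C)[O:9]C`, O8 bridges C1 and C6, C1 bears O8 in place of O9, and C6 now has four single bonds, to O8, O9, its methyl carbon and its hydrogen.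

Counted from the separated molecules: electronic energies, gas phase, geometries from B3LYP-D3(BJ)/def2-SVP throughout. This step's barrier reads 49.3 kcal/mol at M06-2X/def2-TZVP and 47.8 kcal/mol at ωB97M-V/def2-TZVP, a move by -1.5 kcal/mol. Its class, 102 steps computed alike, has a median of -2.1 kcal/mol for that change, with eight of ten from -3.4 kcal/mol to -1.1 kcal/mol: this step lies inside that span. For a next step computed alike expect the barrier at ωB97M-V/def2-TZVP within 1.3 kcal/mol of its barrier at M06-2X/def2-TZVP plus the class's median: the sum lay that near in eight of ten or more of the steps counted. With nothing added this step's barriers at M06-2X/def2-TZVP and at ωB97M-V/def2-TZVP lie 1.5 kcal/mol apart; the sum with the median, 47.2 kcal/mol, is 0.6 kcal/mol off, within the allowance. The 102 steps counted include this step.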